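`C/[N:2]=[N+:3](\C)[N-:8]C(=O)C(F)(F)F.Cl[C:4]#[CH:1]>>C[N:2]1[N:3](C)[N:8](C(=O)C(F)(F)F)[CH:1]=[C:4]1Cl`

`C/[N:2]=[N+:3](\C)[N-:8]c1cccc(F)c1.Cl[C:4]#[CH:1]>>C[N:2]1[N:3](C)[N:8](c2cccc(F)c2)[CH:1]=[C:4]1Cl`

The two reactions drawn here belong to one class: read from left to right, each is a 1,3-dipolar cycloaddition of an azimine to an alkyne.

The single change between the two structures sits on N8: the trifluoroacetyl member carries a trifluoroacetyl group there, the 3-fluorophenyl member a 3-fluorophenyl group. Everything else in the two drawings is the same. Now the azimine itself: a chain of three nitrogens, N2, N3 and N8. N2 bears a methyl group and is double-bonded to N3. N3 bears the second methyl group and a formal positive charge. N8 bears the formal negative charge and the varied group. In the trifluoroacetyl member, N8 is bonded to the carbonyl carbon of the group; in the 3-fluorophenyl member, it is bonded to a ring carbon, with the fluorine meta to that carbon. The partner in each reaction is chloroacetylene: C4 bears the chlorine, C1 bears the hydrogen, and C4-C1 is the triple bond. Two bonds form in each member: N2-C4 and N8-C1. No bond breaks as drawn. N2-N3 drops to a single bond, and C4-C1 is a double bond in the product. The varied group stands directly on N8, an atom that gains a bond. Each product is a neutral five-membered ring of N2, N3, N8, C1 and C4, with methyl groups on N2 and N3, the varied group on N8, chlorine on C4 and hydrogen on C1.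

A barrier means, for both members, the height above the separated molecules; electronic energy and the level B3LYP-D3(BJ)/def2-SVP apply to every barrier here; a gap is called only where it is larger than 1.0 kcal/mol; one set of geometries, from the gas phase, serves both media.

The trifluoroacetyl member's barrier stands at 6.3 kcal/mol and the 3-fluorophenyl member's at 7.5 kcal/mol in the gas phase: the trifluoroacetyl member has the lower barrier, by 1.2 kcal/mol.

In a conductor-like polarizable continuum model of toluene the calculation gives 9.3 kcal/mol for the trifluoroacetyl member and 9.3 kcal/mol for the 3-fluorophenyl member; to the tenth there is no gap: too close to call.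

From the gas phase to the conductor-like model of toluene the trifluoroacetyl member's barrier moves by +3.0 kcal/mol and the 3-fluorophenyl member's by +1.8 kcal/mol: the gap (the 3-fluorophenyl member's barrier less the trifluoroacetyl member's) goes from +1.2 kcal/mol to 0.0 kcal/mol and so moves by 1.2 kcal/mol.

For the 532 pairs counted in this class, which 359 reactions make up, the median size of a barrier's move is 2.0 kcal/mol, that of a gap's move 0.6 kcal/mol; 1.2 kcal/mol or less is the move of eight gaps in ten; the order that is called in the gas phase, in 355 pairs, stands in the conductor-like model of toluene in 325, is turned round in 2 and is too close to call in 28; the count takes in this pair too.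

Should a further pair of this class come up, carry the gap over from the gas phase to the conductor-like model of toluene unchanged and allow 1.2 kcal/mol, which covers eight cases of ten; a single barrier is another matter: its median move, 2.0 kcal/mol, is at least twice the gap's, 0.6 kcal/mol; the 1.2 kcal/mol comes from the spread of the gaps' moves and says nothing of the error of the continuum model.

Worked on this pair: a move of 1.2 kcal/mol, within the allowance of 1.2 kcal/mol; the trifluoroacetyl member has the lower barrier in the gas phase; in the conductor-like model of toluene the two are too close to call.

How often such an estimate holds was counted on some computed cases of the class; for further cases it may hold less often.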